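What did the forecaster have in front of it, and what was hidden? It had the drawn structures, the level, the medium and the list of bonds that change. It had no energy, no distance and no bond order. The step it looked at is this: `N#Cc1ccc([C:1](=[CH:9]/[CH:5]=[CH2:7])/[CH:6]=[CH:10]\[CH3:11])cc1>>N#Cc1ccc([C:1](/[CH:9]=[CH:5]\[CH3:7])=[CH:6]/[CH:10]=[CH2:11])cc1`. The step drawn here, read from left to right, is a [1,7]-sigmatropic hydrogen shift.

What can anyone read off that drawing? The carbon C1 carries a benzene ring with a cyano group at the para position. Two arms leave C1. One arm runs through C6 and C10 to the methyl carbon C11, which holds H11. The other runs through C9 and C5 to the methylene carbon C7. That makes a chain of seven atoms with C11 at one end and C7 at the other. H11-C11 breaks and H11-C7 forms. In the same step C5-C7, C1-C9 and C10-C6 drop to single bonds, while C11-C10, C6-C1 and C9-C5 rise to double bonds. Take away the labels and the two sides are the same molecule: `C=C/C=C(\C=C/C)c1ccc(C#N)cc1`.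

Three questions remain that a drawing cannot answer: how high the barrier is, how long the two partial bonds to H11 are, and where the transition state stands between the two ends.

The forecaster reasoned that the transition state must be symmetric, since reactant and product were one molecule with the labels exchanged. Its position between the two ends should then be central. H11 would sit midway between C11 and C7, and H11-C11 and H11-C7 should have one length. The forecaster expected each of these partial bonds to be stretched relative to a normal carbon-hydrogen bond. For the barrier, the forecaster pictured the chain coiling into a helix to bring its ends close. It thought the twisting out of planarity would cost some energy. It reasoned that the long chain would delocalise the electrons and keep the barrier down. The aryl group on C1 should add a little stabilisation.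

Now the calculation, and the energies need a footing. The level is PBE0-D3(BJ)/def2-TZVP//B3LYP-D3(BJ)/def2-SVP in the gas phase and the energies are given in electronic energy, unless something else is named; a barrier is counted from the reactant at its lowest located minimum. Do the two ends lie level? Between them the calculation places a 0.0 kcal/mol reaction energy in electronic energy between the separate, relaxed molecules of the two sides at PBE0-D3(BJ)/def2-TZVP//B3LYP-D3(BJ)/def2-SVP in the gas phase. How high, then, is the pass between them? The climb comes out as a 20.6 kcal/mol barrier in electronic energy above the reactant at its lowest located minimum at PBE0-D3(BJ)/def2-TZVP//B3LYP-D3(BJ)/def2-SVP in the gas phase. The blind forecast of 23.0 kcal/mol for the barrier in electronic energy above the reactant at its lowest located minimum at PBE0-D3(BJ)/def2-TZVP//B3LYP-D3(BJ)/def2-SVP in the gas phase lies 2.4 kcal/mol over the calculated value.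

What has to be known next is the pair of distances to H11. The bond that must break has an H11-C11 distance of 1.11 Å at the reactant end of the path, and the optimised saddle point holds an H11-C11 distance of 1.37 Å at the transition state. The forecast of 1.44 Å for H11-C11 is 0.07 Å longer than the calculated value and counts as a hit. At the other terminus, the path ends with an H11-C7 distance of 1.11 Å at the product end of the path, and the saddle point holds an H11-C7 distance of 1.37 Å at the transition state. The forecast of 1.44 Å for H11-C7 is 0.07 Å longer than the calculated value and counts as a hit. H11-C7 at the transition state, 1.37 Å, and H11-C11, 1.37 Å, are about the same.

A distance leaves open how much of each bond remains. By bond order is meant the Wiberg bond order in the IAO basis, by charge the IAO charge, at B3LYP-D3(BJ)/def2-SVP. The saddle point carries H11-C11 with a bond order of 0.45 at the transition state and H11-C7 with a bond order of 0.45. H11-C11 has made 52% of its change in bond order, and H11-C7 has made 48% of its change in bond order. On average the two forming and breaking bonds stand at 50% of their change in bond order, with a synchronicity of 0.96 at the transition state.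

What of the chain between the termini? Of the bonds drawn double in the product, the saddle point has C11-C10 with a bond order of 1.36 at the transition state, C6-C1 with a bond order of 1.36 and C9-C5 with a bond order of 1.47. Of those drawn double in the reactant, it has C10-C6 with a bond order of 1.47, C1-C9 with a bond order of 1.36 and C5-C7 with a bond order of 1.36.

Has charge moved with the hydrogen? The calculation shows a charge of 0.14 e on H11 at the reactant end of the path and a charge of 0.16 e on H11 at the transition state. The terminus that gives up H11 has a charge of -0.39 e on C11 at the reactant end of the path and a charge of -0.33 e on C11 at the transition state. The terminus that receives it has a charge of -0.27 e on C7 at the reactant end of the path and a charge of -0.33 e on C7 at the transition state.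

How many stages does the path have? Along the path the bonds change in one stage. H11-C11 and H11-C7 are about equally far along at the transition state. As for the place of the saddle point between the two ends, the blind forecast that the transition state would be central holds: this is a central transition state.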